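The fluoro member: `F[C:8]1=[CH:6][CH:9]=[CH:2][C@H:5]1[SiH3:1]>>F[C:8]1([SiH3:1])[CH:6]=[CH:9][CH:2]=[CH:5]1`. The formyl member: `O=C[C:8]1=[CH:6][CH:9]=[CH:2][C@H:5]1[SiH3:1]>>O=C[C:8]1([SiH3:1])[CH:6]=[CH:9][CH:2]=[CH:5]1`. Each of the two reactions drawn here, read from left to right, is a [1,5]-sigmatropic shift of a silyl group around a cyclopentadiene ring.

One thing differs between the two structures: C8 carries a fluorine atom in the fluoro member and a formyl group in the formyl member. Each reactant is a five-carbon ring running C5, C8, C6, C9, C2 and back to C5, with double bonds at C8-C6 and C9-C2. C5 is the saturated ring carbon, holding one hydrogen and the silyl group through Si1. In both members Si1-C8 forms and Si1-C5 breaks, and the silyl group ends up on the neighbouring ring carbon. In the same step C8-C6 and C9-C2 each drop to a single bond, while C6-C9 and C5-C2 each rise to a double bond. Worth keeping straight: the changed group sits directly on a reacting atom, C8, the carbon that takes on silicon. Each product is a cyclopentadiene whose saturated carbon, C8, holds the silyl group and also the fluorine atom or the formyl group.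

All barriers here are electronic energies from one level, B3LYP-D3(BJ)/def2-SVP; the zero of both barriers is the reactant at its lowest located minimum; a gap is called only where it is larger than 1.0 kcal/mol; one set of geometries, from the gas phase, serves both media. In the gas phase one finds a barrier of 19.8 kcal/mol for the fluoro member and of 17.4 kcal/mol for the formyl member; the gap is 2.4 kcal/mol, and the lower barrier is the formyl member's. The barriers in a conductor-like polarizable continuum model of acetonitrile are 19.8 kcal/mol for the fluoro member and 18.1 kcal/mol for the formyl member: the formyl member has the lower barrier, by 1.7 kcal/mol. With the change of medium the fluoro member's barrier moves by 0.0 kcal/mol and the formyl member's by +0.7 kcal/mol; the gap, the formyl member's barrier less the fluoro member's, goes from -2.4 kcal/mol to -1.7 kcal/mol: a move of 0.7 kcal/mol. Across 132 counted pairs of 107 reactions in this class, a gap moves by 0.2 kcal/mol in the median where a barrier moves by 0.1 kcal/mol (sizes alone), and by 0.5 kcal/mol or less in eight pairs of ten; where the gap is called in the gas phase, in 98 pairs, the order holds in the conductor-like model of acetonitrile in 95, turns in none and is too close to call in 3; this pair is among those counted. If a further pair of this class is in question, the gap in the conductor-like model of acetonitrile is usually found within 0.5 kcal/mol of the gap in the gas phase; a barrier's own median move, 0.1 kcal/mol, does not exceed a gap's 0.2 kcal/mol; none of these numbers says how accurate the continuum model is. For this pair the gap's move is 0.7 kcal/mol: beyond the 0.5 kcal/mol that covers eight cases of ten; the order of the two holds, with the formyl member the lower in the gas phase as in the conductor-like model of acetonitrile.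

How often such an estimate holds was counted on some computed cases of the class; for further cases it may hold less often.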